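Notes to self on the cycloaddition `F[C:5](=[CH2:9])[CH:1]=[O:2].C1C[CH:4]=[CH:8]1>>F[C:5]1=[CH:1][O:2][C@@H:4]2CC[C@@H:8]2[CH2:9]1`. What the forecaster could see: the two drawn reactants, the drawn product, which bonds change, and the setting of the question. What it could not see: any energy, length, bond order or charge from the calculation. To fix the names, partner A is `[CH2:9]=[C:5](F)[CH:1]=[O:2]`, which bears C1, O2, C5 and C9, and partner B is `[CH:4]1=[CH:8]CC1`, which bears C4 and C8.

Reading the drawings. In the aldehyde, C9 is the methylene end, C5 carries the fluorine, C1 is the aldehyde carbon and O2 its oxygen. In the four-membered ring, C4 and C8 are the two alkene carbons. C9-C8 forms and O2-C4 forms, so a new ring closes, fused to the old one across C8-C4. At the saddle point the reacting atoms form a ring of six atoms, and the path treated is the exo one.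

Now the forecast, shortened. The forecaster reasoned that the oxygen-bearing four-atom unit would take electrons from the ring alkene, and that the fluorine would help by pulling the accepting orbital down. It thought that relief in the small ring would help as well. Against that, the forecaster argued that the enal would give up its conjugation and that bringing two closed-shell molecules together would cost something, so it expected a real barrier. On the two new bonds, the forecaster expected the carbon-carbon bond to be ahead, since it pictured the accepting orbital as weighted toward the methylene end. The carbon-oxygen bond was expected to stay long and only partly made at the saddle point. With that bond still open, the forecaster concluded that the transition state should be early.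

On to the computed geometry, carbon-carbon contact to start with. The optimised saddle point has a C9-C8 distance of 2.05 Å at the transition state, against a C9-C8 distance of 1.54 Å at the product end of the path. The blind forecast of 2.15 Å for C9-C8 at the transition state is 0.10 Å longer than the calculated value and counts as a hit. The carbon-oxygen contact comes next: the same structure shows an O2-C4 distance of 2.21 Å, to be set beside an O2-C4 distance of 1.41 Å at the product end of the path. For this length, the blind forecast of 2.50 Å for O2-C4 at the transition state is 0.29 Å longer than the calculated value. The saddle point carries a single imaginary frequency of 505i cm-1, and within that mode C9-C8 makes up 78% of the stretching of the two forming bonds in the imaginary mode.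

How far along are the bonds? A convention is needed here: by bond order is meant the Wiberg bond order in the IAO basis, by charge the IAO charge, at B3LYP-D3(BJ)/def2-SVP. With that fixed, the bond order of O2-C4 at the transition state, 0.26, is smaller than that of C9-C8, 0.45. Expressed as progress, C9-C8 has covered 46% of the way to its product bond order at the transition state, while O2-C4 has covered 27% of the way to its product bond order. I also want to keep a synchronicity of 0.74 at the transition state in these notes. For the pair as a whole, on average the two forming bonds stand at 37% of their change in bond order at the transition state. As to where the saddle point lies on the path: the blind forecast that the transition state would be early holds: this is an early transition state.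

Electron flow, for my own reference. On the orbital side, the gap from the HOMO of partner A to the LUMO of partner B at B3LYP-D3(BJ)/def2-SVP, 8.0 eV, is larger than the gap from the HOMO of partner B to the LUMO of partner A at B3LYP-D3(BJ)/def2-SVP, 4.5 eV. In terms of charge, partner A has taken up 0.17 e of charge at the transition state. Atom by atom, the alkene carbon that meets oxygen goes from C4 with a charge of -0.14 e at the reactant end of the path to C4 with a charge of -0.03 e at the transition state.

Energies come at the end. The convention: the level is ωB97M-V/def2-TZVP//B3LYP-D3(BJ)/def2-SVP in the gas phase and the energies are given in electronic energy, unless something else is named; a barrier is counted from the complex of the two partners. The ends of the path are linked by a reaction energy in electronic energy between the minima at the two ends of the path at ωB97M-V/def2-TZVP//B3LYP-D3(BJ)/def2-SVP in the gas phase that comes to -30.8 kcal/mol. A continuum check is worth noting too: going from the gas phase to the SMD (solvation model based on density) continuum model of acetonitrile at B3LYP-D3(BJ)/def2-SVP, in electronic energy, moves the barrier, counted from the separated molecules, by 0.5 kcal/mol, which counts as about the same. The geometry level by itself yields a 21.6 kcal/mol barrier in electronic energy above the complex of the two partners at B3LYP-D3(BJ)/def2-SVP in the gas phase. The number to remember is a 27.0 kcal/mol barrier in electronic energy above the complex of the two partners at ωB97M-V/def2-TZVP//B3LYP-D3(BJ)/def2-SVP in the gas phase. Set against it, the blind forecast of 20.5 kcal/mol for the barrier in electronic energy above the complex of the two partners at ωB97M-V/def2-TZVP//B3LYP-D3(BJ)/def2-SVP in the gas phase lies 6.5 kcal/mol under the calculated value.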